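Look first at what sits around the reacting atoms in `CCc1ccc[c:5]([O:1]/[C:8](C)=[N:9]/C)c1>>CCc1ccc[c:5]([N:9](C)[C:8](C)=[O:1])c1`. C5 is a ring carbon of the aryl ring, and an ethyl group stands meta to it. O1 links C5 to C8. C8 carries a methyl group and is double-bonded to N9, and N9 carries a methyl group of its own. What must change? C5-N9 forms and C5-O1 breaks. O1-C8 rises to a double bond, and C8-N9 drops to a single bond. So the aryl ring moves from oxygen to nitrogen within one molecule.

The step drawn here, read from left to right, is a Chapman rearrangement.

What would you guess from the structures alone? The forecaster pictured the lone pair of N9 attacking C5. It reasoned that the link through the single atom C8 would force a poor angle of attack. The forecaster argued that the meta ethyl group would give no help with negative charge on the ring. It judged that these points would push the barrier up. The forecaster reasoned that an amide should be more stable than an imidate, and it expected the step to run downhill.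

So how high is the climb? Unless something else is named, an energy here is an electronic energy at ωB97M-V/def2-TZVP on geometries from B3LYP-D3(BJ)/def2-SVP in the gas phase, and a barrier is counted from the reactant at its lowest located minimum. The calculation finds a barrier in electronic energy above the reactant at its lowest located minimum at ωB97M-V/def2-TZVP//B3LYP-D3(BJ)/def2-SVP in the gas phase that comes to 41.2 kcal/mol. For this climb, the blind forecast of 40.0 kcal/mol for the barrier in electronic energy above the reactant at its lowest located minimum at ωB97M-V/def2-TZVP//B3LYP-D3(BJ)/def2-SVP in the gas phase came out 1.2 kcal/mol too low, which counts as a hit.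

Which number do you quote as the barrier, though? Watch one saddle point under other kinds of energy. The next kind brings a barrier in electronic energy with zero-point energy above the reactant at its lowest located minimum at ωB97M-V/def2-TZVP//B3LYP-D3(BJ)/def2-SVP in the gas phase that comes to 39.5 kcal/mol. Enthalpy gives a barrier in enthalpy above the reactant at its lowest located minimum at ωB97M-V/def2-TZVP//B3LYP-D3(BJ)/def2-SVP in the gas phase that comes to 39.5 kcal/mol. With free energy you reach a barrier in free energy (harmonic, 1 atm) above the reactant at its lowest located minimum at ωB97M-V/def2-TZVP//B3LYP-D3(BJ)/def2-SVP in the gas phase that comes to 39.9 kcal/mol. Treat the low modes differently and you have a barrier in free energy (low modes after Grimme, 1 atm) above the reactant at its lowest located minimum at ωB97M-V/def2-TZVP//B3LYP-D3(BJ)/def2-SVP in the gas phase that comes to 39.6 kcal/mol.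

What is a standard state? It names the pressure or concentration at which each species is taken to stand when its free energy is quoted. Switch that state and you find a barrier in free energy (harmonic, 1 M) above the reactant at its lowest located minimum at ωB97M-V/def2-TZVP//B3LYP-D3(BJ)/def2-SVP in the gas phase that comes to 39.9 kcal/mol. Its counterpart for the low modes is a barrier in free energy (low modes after Grimme, 1 M) above the reactant at its lowest located minimum at ωB97M-V/def2-TZVP//B3LYP-D3(BJ)/def2-SVP in the gas phase that comes to 39.6 kcal/mol.

Now keep the geometries and change the level. The barrier in electronic energy above the reactant at its lowest located minimum in the gas phase, always with the saddle point and the minima on both sides as optimised at B3LYP-D3(BJ)/def2-SVP, comes to 41.0 kcal/mol at B3LYP-D3(BJ)/def2-SVP, 41.4 kcal/mol at B3LYP/6-31G(d), 45.0 kcal/mol at M06-2X/6-31G(d), 44.2 kcal/mol at M06-2X/def2-TZVP and 41.2 kcal/mol at ωB97M-V/def2-TZVP. Set beside the geometry's own level, in electronic energy in the gas phase, the change from B3LYP-D3(BJ)/def2-SVP to B3LYP/6-31G(d)//B3LYP-D3(BJ)/def2-SVP moves the barrier, counted from the reactant at its lowest located minimum, by 0.4 kcal/mol, which counts as about the same. Next, in electronic energy in the gas phase, the change from B3LYP-D3(BJ)/def2-SVP to M06-2X/6-31G(d)//B3LYP-D3(BJ)/def2-SVP raises the barrier, counted from the reactant at its lowest located minimum, by 4.0 kcal/mol. Finally, in electronic energy in the gas phase, the change from B3LYP-D3(BJ)/def2-SVP to M06-2X/def2-TZVP//B3LYP-D3(BJ)/def2-SVP raises the barrier, counted from the reactant at its lowest located minimum, by 3.2 kcal/mol.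

Where does the step lead? The path ends with a reaction energy of -17.5 kcal/mol in electronic energy between the minima at the two ends of the path at ωB97M-V/def2-TZVP//B3LYP-D3(BJ)/def2-SVP in the gas phase. The calculation also shows a reaction energy of -18.6 kcal/mol in electronic energy between the minima at the two ends of the path at B3LYP-D3(BJ)/def2-SVP in the gas phase. The two sides then have a reaction energy of -20.2 kcal/mol in electronic energy between the separate, relaxed molecules of the two sides at ωB97M-V/def2-TZVP//B3LYP-D3(BJ)/def2-SVP in the gas phase. The blind forecast of -19.0 kcal/mol for the reaction energy in electronic energy between the separate, relaxed molecules of the two sides at ωB97M-V/def2-TZVP//B3LYP-D3(BJ)/def2-SVP in the gas phase came out 1.2 kcal/mol too high, which counts as a hit.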